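What happens to the bonds in `N#CC[C:4]1=[CH:1][C@H:3](c2ccccc2)[O:8][C:7](=O)[CH2:5]1>>N#CC[C:4](/[CH:1]=[CH:3]\c1ccccc1)=[CH2:5].O=[C:7]=[O:8]`, and how high is the barrier of this step? The bonds C5-C7 and C3-O8 have to break; C5-C4, C1-C3 and O8-C7 each rise to a double bond; C4-C1 drops to a single bond. As drawn, from left to right, this step is a retro-hetero-Diels-Alder loss of carbon dioxide from a 3,6-dihydro-2-pyranone to a diene.

The reactant `N#CC[C:4]1=[CH:1][C@H:3](c2ccccc2)[O:8][C:7](=O)[CH2:5]1` is a six-membered ring of five carbons and one oxygen, with the atoms C4, C1, C3, O8, C7 and C5 in that sequence round the ring. C4 and C1 carry the one double bond of the ring. C4 also bears the cyanomethyl side chain, a methylene group joined to the cyano group, and this chain takes no part in the bond changes. C1 bears one hydrogen. C3 is a stereocentre bearing one hydrogen and a phenyl group, and it is bonded to the ring oxygen O8. O8 links C3 to C7, the carbonyl carbon of the ring ester. C7 is bonded on its other side to C5, a methylene carbon that closes the ring at C4.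

In the products the ring is gone. C7 leaves with its two oxygens as carbon dioxide, `O=C=O`. The other product is the open-chain diene `[CH2:5]=[C:4](/[CH:1]=[CH:3]\c1ccccc1)CC#N`. Its new double bonds are C5-C4, which makes C5 a terminal methylene, and C1-C3, where C3 now bears one hydrogen and the phenyl group. Across C1-C3 the phenyl group and C4 are drawn cis.

Both barriers are electronic energies in the gas phase, counted from the reactant at its lowest located minimum, on geometries from B3LYP-D3(BJ)/def2-SVP. +7.8 kcal/mol: by so much this step's barrier moves from B3LYP-D3(BJ)/def2-SVP, 37.6 kcal/mol, to ωB97M-V/def2-TZVP, 45.4 kcal/mol. Over 476 steps of the class, computed alike, that change has a median of +5.8 kcal/mol; its middle eight tenths run from +4.9 kcal/mol to +7.3 kcal/mol: this step lies over the upper end of that span. For a next step of this class computed alike: add the class's median to the barrier at B3LYP-D3(BJ)/def2-SVP and allow for 1.5 kcal/mol: so near the sum came to the barrier at ωB97M-V/def2-TZVP in eight of ten or more of these steps. Tried on this step: 43.4 kcal/mol expected, 45.4 kcal/mol found at ωB97M-V/def2-TZVP: off by 2.0 kcal/mol, outside the allowance.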